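`COC(=O)CC[C@:6]1([Cl:4])[N:8]=[N:5]1`

Which bonds have to be made and broken, and what becomes of C6-N8, C6-N5 and N8-N5 in `COC(=O)CC[C@:6]1([Cl:4])[N:8]=[N:5]1>>COC(=O)CC[C:6][Cl:4].[N:8]#[N:5]`? The step drawn here, read from left to right, is a loss of dinitrogen from a diazirine to a carbene.

What is the molecule on the left? The reactant `COC(=O)CCC1(Cl)N=N1` is a methyl ester with a small ring at the far end of its carbon chain. That ring has three members, one carbon and two nitrogens, and the two nitrogens are joined by a double bond.

What sits at the ring carbon beyond the two nitrogens? C6 carries the chlorine Cl4 and the chain, whose two methylene groups lead to the ester group.

What stands on the right? There are two separate molecules. In the carbene `COC(=O)CC[C:6][Cl:4]`, C6 has two bonds and bears no hydrogen. The dinitrogen `[N:8]#[N:5]` holds N8 and N5.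

Which bonds are gone? C6-N8 and C6-N5 break, both in the same step, and the ring opens.

Which bonds are new? The drawing pairs up no atoms that were apart on the left. N8-N5, the one link between the two nitrogens, rises to a triple bond.

In this class one molecule becomes two; the level is B3LYP-D3(BJ)/def2-SVP in the gas phase, for geometries and harmonic frequencies too; both reaction energies are taken between the separate, relaxed molecules of the two sides, the reactant side's energy being taken off the product side's. In electronic energy the reaction energy is 14.1 kcal/mol, with zero-point energy 9.8 kcal/mol: this step's correction comes to -4.3 kcal/mol. Splitting one molecule into two turns some vibrations into free motion; each vibration holds zero-point energy even at absolute zero, and the product side carries less of that energy. Whatever the class, over 8,144 computed steps in which one molecule becomes two, the largest with 24 non-hydrogen atoms, -3.8 kcal/mol is the median correction, and from -5.0 kcal/mol to -2.4 kcal/mol lie four in five; without a class to go by, the estimate is the electronic reaction energy less 3.8 kcal/mol, give or take 1.4 kcal/mol. -4.1 kcal/mol is the median correction of 107 counted steps of this one class; four in five of them lie from -4.4 kcal/mol to -3.2 kcal/mol; the step told here stands inside that range. On a further step of the class the estimate of the reaction energy with zero-point energy is its electronic reaction energy less 4.1 kcal/mol, give or take 0.9 kcal/mol (how far that range reaches from its median); the two margins come from how far the corrections scatter; the error of the level itself is in neither. The coarser rule, worked on this step, gives 10.3 kcal/mol where the calculation has 9.8 kcal/mol: 0.5 kcal/mol apart, inside the coarser rule's margin of 1.4 kcal/mol. With the class's median instead, 14.1 kcal/mol less 4.1 kcal/mol makes 10.0 kcal/mol, 0.2 kcal/mol away from the computed 9.8 kcal/mol, inside the class's margin of 0.9 kcal/mol; the nearer estimate is the class's. B3LYP-D3(BJ)/def2-SVP puts this step's electronic reaction energy too high: on the same geometries ωB97M-V/def2-TZVP gives +8.2 kcal/mol.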